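Look at the bonds that have to be made and broken in `COC(OC)[C:4]1=[CH:6][CH2:5]N(C)[CH2:7]1>>COC(OC)[c:4]1[cH:6][cH:5]n(C)[cH:7]1.[H][H]`. Which bonds break? C5-H5 breaks and C7-H7 breaks, both of them carbon-hydrogen bonds. Which bond forms? H5-H7 forms, and it is the one new bond as drawn: it joins the two hydrogens into a molecule of dihydrogen, `[H][H]`, the second product.

Now read the reactant `COC(OC)[C:4]1=[CH:6][CH2:5]N(C)[CH2:7]1` around its ring. It is a five-membered ring of four carbons and one nitrogen. The nitrogen carries a methyl group and is bonded to C5 and C7. C4 carries the dimethoxymethyl group, C6 carries one hydrogen, and the double bond of the ring joins C4 and C6. C5 and C7 each carry two hydrogens: H5 is one of those on C5, and H7 is one of those on C7. So you see that the two hydrogens that meet come from the two carbons bonded to the nitrogen, and neither comes from a carbon of the double bond.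

What has to happen to the rest of the ring? C5 and C7 each start with four neighbours and end with three, so each has to take up a double bond. C5-C6 rises to a double bond. C4-C7 rises to a double bond. C6-C4 drops to a single bond. The product `COC(OC)[c:4]1[cH:6][cH:5]n(C)[cH:7]1` is a pyrrole, with its ring double bonds now at C5-C6 and C4-C7.

What stays as drawn? The dimethoxymethyl group on C4 and the methyl group on the nitrogen carry through untouched, and no atom bears a formal charge on either side. All of the change falls on C5, C4, C6, C7, H5 and H7. How high is the barrier to all this?

Each number in a solvent rests on single points at the gas-phase geometries, in electronic energy at B3LYP-D3(BJ)/def2-SVP, and is set against the gas phase; the barrier is counted from the minimum at the reactant end of the path; up to 0.5 kcal/mol counts as about the same. For this step the calculation finds a barrier of 44.7 kcal/mol in the gas phase. With the conductor-like model, acetonitrile lowers the barrier by 0.8 kcal/mol; toluene lowers it by 0.4 kcal/mol: the second counts as about the same as in the gas phase. With SMD, acetonitrile lowers the barrier by 0.6 kcal/mol; toluene leaves it unchanged to the tenth of a kcal/mol: the second counts as about the same as in the gas phase. For each solvent the two continuum models, the conductor-like one and SMD, give barriers within 0.5 kcal/mol of each other. The charges are IAO charges. The named atoms are the ring carbons C5, C4, C6 and C7 and the hydrogens H5 and H7: C5-H5 breaks, C7-H7 breaks, H5-H7 forms, C5-C6 rises to a double bond, C4-C7 rises to a double bond, and C6-C4 drops to a single bond. At the transition state the named atoms bear 0.19 e less charge, signs aside, than at the reactant end of the path. In every 100 steps computed alike whose named atoms bear over 0.10 e less charge, signs aside, at the transition state, acetonitrile in the conductor-like model lowers the barrier in 31, raises it in 33 and leaves it about the same in 36: this step belongs to the 31 with the lower barrier; in SMD acetonitrile lowers this step's barrier.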